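Bonds to make and break, by label, in `C[Si](C)(C)O[CH:8]=[CH2:7].C[C:10](=[O:6])[O:4][OH:3]>>C[Si](C)(C)O[C@H:8]1[CH2:7][O:3]1.C[C:10]([OH:6])=[O:4]`: C7-O3, C8-O3 and H3-O6 have to form, and O3-H3 and O3-O4 have to break.

The step drawn here, read from left to right, is an epoxidation of an alkene by a peracid (the Prilezhaev reaction).

Now the partners, one at a time. The alkene is `[CH2:7]=[CH:8]O[Si](C)(C)C`. C7 is the terminal end of its double bond, a methylene end with two hydrogens and no other group on it. C8 is the inner end: it carries one hydrogen and an oxygen, and that oxygen is bonded to a silicon bearing three methyl groups. The one substituent on the double bond is therefore a trimethylsilyloxy group, and it stands on C8.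

The peracid is `C[C:10](=[O:6])[O:4][OH:3]`. Reading along its chain: a methyl group on C10, C10 doubly bonded to O6 and singly bonded to O4, O4 bonded to O3, O3 bonded to H3. O3 is the outer oxygen of the peroxide link, the one carrying the hydrogen, and it is the atom that passes to the alkene.

Account of the atoms, then. O3 comes in bonded to O4 and H3 and leaves bonded to C7 and C8. C7-C8 drops to a single bond, and C7, C8 and O3 close a three-membered ring, giving `C[Si](C)(C)O[C@H:8]1[CH2:7][O:3]1`. The trimethylsilyloxy group stays on C8, now a ring carbon drawn with a defined configuration, and C7 is the ring methylene.

On the other side, H3 passes to O6, and H3-O6 is the new bond there. C10-O6 drops to a single bond, and O4-C10 rises to a double bond. The two oxygens on C10 trade roles: O6 starts as the carbonyl oxygen and ends as the hydroxyl oxygen, while O4 starts in the peroxide link and ends as the carbonyl oxygen. The methyl group stays on C10 throughout, and the product is acetic acid, `CC(=O)O`.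

All eight of these bond changes belong to the same step.

At B3LYP-D3(BJ)/def2-SVP in the gas phase: electronic energies, counted from the complex of the two partners; a bond's progress is the share made of its change in Wiberg bond order between the path's two ends.

16.6 kcal/mol is the barrier, -55.2 kcal/mol the reaction energy.

At the saddle point C7-O3 measures 2.05 Å (bond order 0.33), C8-O3 measures 2.36 Å (bond order 0.14), H3-O6 measures 1.69 Å (bond order 0.13), O3-H3 measures 1.00 Å (bond order 0.73) and O3-O4 measures 1.81 Å (bond order 0.54).

The 120 steps of its class, computed alike, have a median of 28% for how far the several forming and breaking bonds have come at the saddle point, and eight of ten lie between 23% and 32%; here it is 22% on the mean: this step lies at the lower edge of that span.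

Up to a reaction energy of -52.6 kcal/mol, their median, these steps make up the more downhill half, with saddle points at a median of 27%; the other half at 29%: in this class the bonds have come less far at the saddle points of the more downhill steps; this step is of the more downhill half.

Three classes, computed alike and ordered by their median reaction energies, each with that median and, behind it, the median of how far the bonds have come at its saddle points: this step's class, 120 steps: -52.6 kcal/mol, 28%; a cycloreversion of a primary ozonide to a carbonyl oxide and a carbonyl compound, 32 steps: -10.1 kcal/mol, 54%; a [2+2] cycloreversion of a beta-lactone to a ketene and a carbonyl compound, 143 steps: +25.4 kcal/mol, 62%.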